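`Cl[C:5]([CH:9]=[C:10]=[O:4])=[O:1].C[C:3](c1ccc(Cl)cc1)=[O:6]>>C[C@@:3]1(c2ccc(Cl)cc2)[O:1][C:5](Cl)=[CH:9][C:10](=[O:4])[O:6]1`

`FC(F)(F)[C:5]([CH:9]=[C:10]=[O:4])=[O:1].C[C:3](c1ccc(Cl)cc1)=[O:6]>>C[C@@:3]1(c2ccc(Cl)cc2)[O:1][C:5](C(F)(F)F)=[CH:9][C:10](=[O:4])[O:6]1`

Taken from left to right as drawn, the one reaction is a [4+2] cycloaddition of an alpha-oxoketene with a carbonyl compound to a 1,3-dioxin-4-one and so is the other.

Same in both: the ketone `C[C:3](=[O:6])c1ccc(Cl)cc1` stands on the left-hand side of the chloro member and of the trifluoromethyl member. Its carbonyl carbon is C3, with a methyl group and a para-chlorophenyl ring on it, and its carbonyl oxygen is O6. The other molecule on the left is, in each member, the alpha-oxoketene: the chain C5, C9, C10, with carbonyl oxygen O1 on C5 and O4 on the ketene carbon C10. The right-hand side of each member is a single molecule, the six-membered ring C3, O1, C5, C9, C10, O6.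

Two bonds form, O1-C3 and C10-O6, and they close that ring. Nothing breaks outright; what is gone are double bonds. O1-C5 drops to a single bond, C9-C10 drops to a single bond, C3-O6 drops to a single bond, and C5-C9 rises to a double bond.

The one changed group sits on C5: a chlorine atom in the chloro member, a trifluoromethyl group, attached through its carbon, in the trifluoromethyl member. On the left-hand side C5 is the carbonyl carbon that holds this group; on the right-hand side it is the ring carbon that holds it. So the group stands directly on an atom whose bonds change. C5 is an end of neither new bond, but it is next to O1, which is an end of one.

A reaction energy is, for both members, the difference between the separate, relaxed molecules of the two sides, left-hand side subtracted from right-hand side; two reaction energies within 1.0 kcal/mol of each other are too close to call; otherwise the more negative one is named as the lower; structures are not part of the comparison: reactants and products are those optimised at B3LYP-D3(BJ)/def2-SVP for both levels; the four reaction energies are electronic energies, computed for the gas phase.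

At B3LYP/def2-SVP the reaction energy of the chloro member is -9.0 kcal/mol and that of the trifluoromethyl member -20.0 kcal/mol: a difference of 11.0 kcal/mol, and the trifluoromethyl member lies lower.

At B3LYP-D3(BJ)/def2-SVP the chloro member shows a reaction energy of -17.1 kcal/mol, the trifluoromethyl member one of -28.5 kcal/mol: a difference of 11.4 kcal/mol, and the trifluoromethyl member lies lower.

On paper, the trifluoromethyl member's reaction forwards and the chloro member's backwards add up to an exchange, whose energy is the trifluoromethyl member's reaction energy less the chloro member's.

On going from B3LYP/def2-SVP to B3LYP-D3(BJ)/def2-SVP the reaction energy of the chloro member shifts by -8.1 kcal/mol, the one of the trifluoromethyl member by -8.5 kcal/mol; the difference was -11.0 kcal/mol and becomes -11.4 kcal/mol: a change of 0.4 kcal/mol.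

From 468 reactions of this class 824 pairs were formed and counted: this change of level shifts a reaction energy by 5.6 kcal/mol and the difference within a pair by 0.5 kcal/mol, median sizes; in eight pairs out of ten the difference changes by at most 1.1 kcal/mol; ranking is possible at B3LYP/def2-SVP for 568 pairs: at B3LYP-D3(BJ)/def2-SVP the ranking comes out the same in 499, opposite in 1, too close to call in 68; this pair was itself counted.

If the pair is a new one of this class, no correction is applied: the difference at B3LYP/def2-SVP is taken over at B3LYP-D3(BJ)/def2-SVP, and eight times out of ten that misses by 1.1 kcal/mol or less; the ranking is kept in 499 of 568 ranked pairs; one reaction energy alone shifts by 5.6 kcal/mol in the median, at least double the 0.5 kcal/mol of a difference; the 1.1 kcal/mol reflects how the differences scatter, not how accurate either level is.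

Held against that rule, this pair's difference changes by 0.4 kcal/mol, within the rule's 1.1 kcal/mol; at B3LYP/def2-SVP as at B3LYP-D3(BJ)/def2-SVP, the lower reaction energy belongs to the trifluoromethyl member.

How often such an estimate holds was counted on some computed cases of the class; for further cases it may hold less often.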